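The bonds at issue in `[CH2:3]=[CH:5]CN(c1c(Cl)ccc([c:9]1)CC1(CC1)C(O)=O)C(=O)[C@H](c1ccc(Cl)cc1)[C@H](C(F)(F)F)C>>c1cc([C@@H](C(=O)N2C[CH:5][CH2:3][c:9]3c(CC4(CC4)C(O)=O)ccc(c32)Cl)[C@H](C(F)(F)F)C)ccc1Cl` are C3-C9 and C3-C5. C3-C9 is the new bond, and C3-C5, a double bond in the reactant, becomes single. The drawn structures show no bond that breaks outright. In the reactant, C9 is the aryl carbon with the open valence. One ring neighbour of C9 carries the nitrogen, and the other carries a methylene joined to a cyclopropane that bears the carboxylic acid. The nitrogen-bearing carbon has a chlorine on its other ring neighbour. The nitrogen holds the allyl group, whose inner carbon is C5 and whose terminal methylene is C3, and it also belongs to an amide. In the product, C9 is bonded to C3, and C5 is the carbon drawn with the open valence. This is a six-membered ring closure by an aryl radical on an allyl group.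

At the saddle point, how long is the contact between C3 and C9, and how far has C3-C5 stretched? The optimised structures show C3-C5 of length 1.32 Å at the path's start and a C3-C5 distance of 1.35 Å at the saddle point. The new bond appears as a C3-C9 distance of 2.27 Å in the transition structure, set against a C3-C9 distance of 1.52 Å at the path's product end. Beside these stands a C3-C5 distance of 1.50 Å at the path's end.

How high is the barrier to this closure, and where does the step finish? For the energies, barriers count from the reactant-side minimum, as gas-phase electronic energy. The origin of both geometries and energies is OrbMol v2 (a neural network potential). The closure has a barrier of 6.6 kcal/mol. The step comes out with a -31.2 kcal/mol reaction energy, between the path's two minima. The path was traced from a single starting conformer. The potential was built to copy ωB97M-V/def2-TZVPD.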